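What does the step `CO/[CH:5]=[N:4]\C[CH:9]=[O:7]>>CO[CH:5]1[O:7][CH:9]2C[N:4]21` do to its bonds, and how far apart do two kinds of calculation on one set of geometries place its barrier? C5 carries a methoxy group and one hydrogen and stands doubly bonded to N4; a methylene group links N4 to C9; C9 carries one hydrogen and stands doubly bonded to O7, which makes C9 and O7 an aldehyde group. What changes in this step is this: a carbon-nitrogen bond forms, a carbon-oxygen bond forms, a carbon-nitrogen double bond becomes a single bond and a carbon-oxygen double bond becomes a single bond; the class of this step holds steps that start from one molecule, taken from two public data sets and computed anew, that share one pattern of such changes with it. The class takes in which changing bonds share an atom and leaves out all else in a structure; in size the members go up to 8 non-hydrogen atoms. The reactant, `CO/[CH:5]=[N:4]\C[CH:9]=[O:7]`, is one neutral open-chain molecule, and both of its double bonds lie in it, so the step is a reaction of that molecule with itself. The aldehyde carbon C9 meets N4, and C9-N4 forms. The aldehyde oxygen O7 meets the methoxy-bearing carbon C5, and C5-O7 forms. C9-O7 drops to a single bond, and C5-N4 drops to a single bond. At the saddle point the reacting atoms C5, N4, C9 and O7 form a ring of four atoms. The product, `CO[CH:5]1[O:7][CH:9]2C[N:4]21`, is new in its two rings: one of four atoms, and one of three atoms closed by the methylene carbon, which share C9-N4. C5 now bears hydrogen, the methoxy group, O7 and N4; C9 bears hydrogen, the methylene carbon, O7 and N4; N4 bears three carbons; O7 bears two. Both barriers are electronic energies in the gas phase, counted from the minimum at the reactant end of the path, on geometries from B3LYP-D3(BJ)/def2-SVP. -3.4 kcal/mol: by so much this step's barrier moves from B3LYP-D3(BJ)/def2-SVP, 68.4 kcal/mol, to ωB97M-V/def2-TZVP, 65.0 kcal/mol. Over 36 steps of the class, computed alike, that change has a median of -4.5 kcal/mol; its middle eight tenths run from -8.3 kcal/mol to -3.0 kcal/mol: this step lies inside that span. The rule to carry over to a next step of this class computed alike: barrier at B3LYP-D3(BJ)/def2-SVP plus the class's median gives the barrier at ωB97M-V/def2-TZVP, within 3.8 kcal/mol for eight of ten or more of the steps counted. Taken as it is, this step's barrier at B3LYP-D3(BJ)/def2-SVP misses the one at ωB97M-V/def2-TZVP by 3.4 kcal/mol; the class's median added gives a sum of 63.9 kcal/mol, 1.1 kcal/mol away: within the allowance. This step is itself among the 36 steps counted.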